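The forecaster could see the drawn structures, the bonds that change, the level and the medium; it could see no computed number. The reactant `C=[N:2][CH:1](C)[NH:7]C=O` has a central carbon, C1, that bears four things: a methyl group, the hydrogen H1, the imine nitrogen N2 and the formamide nitrogen N7. In the labelled form the step is `C=[N:2][CH:1](C)[NH:7]C=O>>C/[C-:1]=[NH+:7]/C=O.C=[NH:2]`. Two molecules leave it, `C/[C-:1]=[NH+:7]/C=O` and `C=[NH:2]`. Read off the drawing, C1-H1 breaks, C1-N2 breaks, and N2-H1 forms. H1 therefore ends on the nitrogen that departs, and the carbon fragment is drawn with a negative formal charge on C1 and a positive one on N7. C1, N2 and H1 make up a three-membered ring at the transition state, and N7 lies outside that ring.

The forecaster reasoned that the fragment left behind is a carbene supported by the lone pair of N7. It reasoned that the formyl group on N7 competes for this lone pair and should weaken that support. Read backwards, the forecaster pictured the step as the insertion of a singlet carbene into the bond between nitrogen and hydrogen of an imine. Such an insertion was expected to need hardly any activation, so the forward barrier should lie only slightly above the reaction energy. The forecaster argued that the reaction energy would be large, since two bonds at C1 are given up and only one bond to hydrogen would be won in return. From this it inferred that the transition state should be late, close to the separated pair of fragments. At such a point C1-H1 was expected to be stretched a long way, and N2-H1 was expected to be close to its final length.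

The geometry comes before the energy. In the optimised reactant the hydrogen is held by C1-H1 measuring 1.10 Å at the reactant end of the path, and the saddle point has C1-H1 measuring 1.27 Å at the transition state. The forecast of 1.48 Å for C1-H1 was 0.21 Å too long. On the nitrogen side the same structure shows N2-H1 measuring 1.31 Å, against N2-H1 measuring 1.04 Å at the product end of the path. For this new bond, the blind forecast of 1.22 Å for N2-H1 at the transition state was 0.09 Å too short, which counts as a hit. The third side of the ring is C1-N2 measuring 2.39 Å, compared with C1-N2 measuring 1.46 Å at the reactant end of the path. The saddle point carries a single imaginary frequency of 1128i cm-1; of the stretching of the three forming and breaking bonds in the imaginary mode, N2-H1 makes up 65%, and of the stretching of the three forming and breaking bonds in the imaginary mode, C1-H1 makes up 34%.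

The question of height needs a convention: what follows is electronic energy at M06-2X/def2-TZVP on geometries from B3LYP-D3(BJ)/def2-SVP in the gas phase wherever nothing else is named, with each barrier counted from the minimum at the reactant end of the path. The products lie at a reaction energy in electronic energy between the minima at the two ends of the path at M06-2X/def2-TZVP//B3LYP-D3(BJ)/def2-SVP in the gas phase that comes to 65.0 kcal/mol. The climb to the saddle point comes out as a barrier of 79.6 kcal/mol in electronic energy above the minimum at the reactant end of the path at M06-2X/def2-TZVP//B3LYP-D3(BJ)/def2-SVP in the gas phase. At this level, and with these minima, the barrier lies further above the reaction energy than the forecaster expected. The blind forecast of 62.0 kcal/mol for the barrier in electronic energy above the minimum at the reactant end of the path at M06-2X/def2-TZVP//B3LYP-D3(BJ)/def2-SVP in the gas phase was 17.6 kcal/mol too low.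

How far each bond has come is a matter of bond orders, and here the bond orders are of Wiberg's kind, in the IAO basis and the charges are IAO charges, at B3LYP-D3(BJ)/def2-SVP. In the calculation N2-H1 has made 46% of its change in bond order at the transition state, and C1-H1 has made 44% of its change in bond order. For the bond between C1 and the departing nitrogen, C1-N2 has made 62% of its change in bond order. The bond outside the ring shows a bond order of 1.35 for C1-N7. Over the ring, the three forming and breaking bonds have made 51% of their change in bond order on average. As to where the saddle point lies on the path, the blind forecast that the transition state would be late does not hold: the transition state is central.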